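`C[Si:1](C)(C)[C:9](c1cccc(C#N)c1)=[O:5]>>C[Si:1](C)(C)[O:5][C:9]c1cccc(C#N)c1`

`CC[C:9](=[O:5])[Si:1](C)(C)C>>CC[C:9][O:5][Si:1](C)(C)C`

The two reactions drawn here belong to one class: read from left to right, each is a 1,2-shift of silicon from carbon to oxygen in an acylsilane.

The single change between the two structures is the group on C9: a 3-cyanophenyl ring in the 3-cyanophenyl member and an ethyl chain in the ethyl member. Each reactant is an acylsilane whose carbonyl carbon C9 is double-bonded to O5 and single-bonded to Si1, and Si1 carries three methyl groups. In the 3-cyanophenyl member, C9 is attached directly to a benzene ring, and the cyano group stands on the ring carbon meta to that attachment. In the ethyl member, C9 is attached to a methylene carbon that bears a methyl group. In both reactions, Si1-O5 forms, Si1-C9 breaks, and C9-O5 drops to a single bond. The changed group stands directly on C9, one end of the bond that breaks. Each product has O5 bonded to both Si1 and C9, with the three methyl groups still on Si1. C9 in the product is a carbene carbon, drawn with two bonds and no hydrogen: one to O5 and one to the changed group.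

Electronic energy and the gas phase apply to every barrier here; no lower barrier is named where the two lie within 1.0 kcal/mol; a barrier means, for both members, the height above the reactant at its lowest located minimum; one set of geometries, from B3LYP-D3(BJ)/def2-SVP, serves both levels. At B3LYP-D3(BJ)/def2-SVP, the 3-cyanophenyl member has a barrier of 36.2 kcal/mol and the ethyl member one of 37.8 kcal/mol; between the two lies a gap of 1.6 kcal/mol, the 3-cyanophenyl member being the lower. At ωB97M-V/def2-TZVP the barrier is 29.5 kcal/mol for the 3-cyanophenyl member and 30.7 kcal/mol for the ethyl member; between the two lies a gap of 1.2 kcal/mol, the 3-cyanophenyl member being the lower. The change from B3LYP-D3(BJ)/def2-SVP to ωB97M-V/def2-TZVP moves the 3-cyanophenyl member's barrier by -6.7 kcal/mol and the ethyl member's by -7.1 kcal/mol: the gap (the ethyl member's barrier less the 3-cyanophenyl member's) goes from +1.6 kcal/mol to +1.2 kcal/mol and so moves by 0.4 kcal/mol. Across 98 counted pairs of 80 reactions in this class, a gap moves by 0.5 kcal/mol in the median where a barrier moves by 6.8 kcal/mol (sizes alone), and by 1.0 kcal/mol or less in eight pairs of ten; among the 60 pairs with a called gap at B3LYP-D3(BJ)/def2-SVP the order is the same at ωB97M-V/def2-TZVP for 54, the other way round for none and too close to call for 6; the count takes in this pair too. Turning to a further pair of the class, the gap at ωB97M-V/def2-TZVP is usually found within 1.0 kcal/mol of the gap at B3LYP-D3(BJ)/def2-SVP; against a gap's 0.5 kcal/mol, a barrier's own median move is 6.8 kcal/mol: twice as much or more; these numbers are on the change of level alone, not on how true either level is. With 0.4 kcal/mol, the move of this pair's gap lies within the allowance of 1.0 kcal/mol; and the order stands: the lower barrier is the 3-cyanophenyl member's at B3LYP-D3(BJ)/def2-SVP and at ωB97M-V/def2-TZVP.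

How often such an estimate holds was counted on some computed cases of the class; for further cases it may hold less often.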